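The methyl member: `COC(=O)C[C:1](CC(=O)OC)=[O+:5][O-:8].C[OH:7]>>COC(=O)C[C:1](CC(=O)OC)([O:5][OH:8])[O:7]C`. The hydrogen member: `COC(=O)C[C:1](CC(=O)OC)=[O+:5][O-:8].[OH2:7]>>COC(=O)C[C:1](CC(=O)OC)([O:5][OH:8])[OH:7]`. Taken from left to right as drawn, each of the two reactions is an addition of the O-H bond of a single water or alcohol molecule across a carbonyl oxide, computed in the gas phase.

Same in both reactions: the left-hand side holds the carbonyl oxide, with C1 doubly bonded to O5, O5 bonded to O8, a formal plus charge on O5 and a formal minus charge on O8. C1 also carries two identical arms, each a methylene joined to a methyl ester group. Next to the carbonyl oxide stands the partner molecule, which has H7 on O7. The right-hand side of each reaction is one neutral molecule. Its C1 has four single bonds: to the two arms, to O5 and to O7.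

Bond changes, for both members alike: C1-O7 forms and O8-H7 forms, while O7-H7 breaks. C1-O5 drops to a single bond, and the formal charges on O5 and O8 are gone.

The one changed group is the group on O7: a methyl group in the methyl member, a hydrogen in the hydrogen member. On the left-hand side it shares O7 with H7, which makes the partner an alcohol in the methyl member and water in the hydrogen member. On the right-hand side it shares O7 with C1. On both sides it sits directly on O7, an atom whose bonds change.

The same structures, those optimised in the gas phase, are used in both media; a difference of 1.0 kcal/mol or less is too close to call; above that, the lower reaction energy is the more negative or less positive one; only the medium changes; the reaction energies stay electronic and at B3LYP-D3(BJ)/def2-SVP; one definition serves both members: right-hand side less left-hand side, taken between the separate, relaxed molecules of the two sides. In the gas phase the reaction energy of the methyl member is -49.5 kcal/mol and that of the hydrogen member -50.9 kcal/mol; the difference comes to 1.4 kcal/mol, and the lower value belongs to the hydrogen member. For the reaction energy in a conductor-like polarizable continuum model of acetonitrile the calculation returns -43.3 kcal/mol for the methyl member and -43.6 kcal/mol for the hydrogen member; the two differ by 0.3 kcal/mol: too close to call. Run the hydrogen member's reaction forwards and the methyl member's backwards, on paper: the energy of that exchange is the hydrogen member's reaction energy less the methyl member's. From the gas phase to the conductor-like model of acetonitrile, +6.2 kcal/mol is the shift of the methyl member's reaction energy and +7.3 kcal/mol that of the hydrogen member's; the difference was -1.4 kcal/mol and becomes -0.3 kcal/mol: a change of 1.1 kcal/mol. From 119 reactions of this class 156 pairs were formed and counted: signs aside, the median is 6.6 kcal/mol for a reaction energy's shift and 0.6 kcal/mol for a difference's change, and 1.5 kcal/mol bounds the change in eight pairs out of ten; a lower member can be named in the gas phase in 99 pairs: in the conductor-like model of acetonitrile the same member is lower in 91, the other in none, and the call is too close in 8; this pair was itself counted for the class. Given a further pair from this class, no correction is applied: the difference in the gas phase is taken over in the conductor-like model of acetonitrile, and eight times out of ten that misses by 1.5 kcal/mol or less; the lower member stays the lower in 91 of 99 pairs that can be ranked; single reaction energies are shifted at least twice as much, 6.6 kcal/mol against 0.6 kcal/mol in the median; the 1.5 kcal/mol reflects how the differences scatter, not how accurate the continuum model is. Held against that rule, this pair's difference changes by 1.1 kcal/mol, within the rule's 1.5 kcal/mol; the ranking that can be given in the gas phase, with the hydrogen member lower, is too close to call in the conductor-like model of acetonitrile.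

How often such an estimate holds was counted on some computed cases of the class; for further cases it may hold less often.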